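`[CH2:2]=[N+:5]=[N-:6].COC[C:4]#[CH:7]`

Five atoms make up the ring in which the bonds change: C2, N5, N6, C7 and C4. Trust none of that yet; check it against the drawing. The reaction as drawn is `[CH2:2]=[N+:5]=[N-:6].COC[C:4]#[CH:7]>>COC[C:4]1=[CH:7][N:6]=[N:5][CH2:2]1`. As drawn, from left to right, this step is a 1,3-dipolar cycloaddition of a diazo compound to an alkyne.

Read the partners one at a time. In `[CH2:2]=[N+:5]=[N-:6]`, C2 carries two hydrogens and is drawn double to N5. N5 holds the formal plus charge, and N6, also drawn double to N5, holds the formal minus charge. In `COC[C:4]#[CH:7]`, C4 and C7 share a triple bond; C7 carries a hydrogen and C4 carries the methoxymethyl group.

Now the other side of the arrow. In `COC[C:4]1=[CH:7][N:6]=[N:5][CH2:2]1`, C2 is bonded to N5 and to C4, N5 to N6, N6 to C7, and C7 to C4. Walking round these links returns to C2, so the ring is real. Neither C2-C4 nor N6-C7 exists in the partners, so two bonds form. C2-N5 drops to a single bond. C4-C7 stands double in the ring, where the alkyne has it triple. The methoxymethyl group stays on C4, and the drawing of the product carries no formal charge.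

The drawing shows only the two ends. What lies between them is for the calculation to say, and its terms come first: here the level is B3LYP-D3(BJ)/def2-SVP in the gas phase, energies are told in electronic energy and a barrier is measured from the complex of the two partners, save where something else is named. Bond orders are Wiberg bond orders in the IAO basis.

How far apart do C2 and C4 stand, and N6 and C7, near the start of the stretch in which the bonds change? 3% into the stretch of the path in which the bonds change, the electronic energy at B3LYP-D3(BJ)/def2-SVP in the gas phase stands at 8.7 kcal/mol above the complex of the two partners; C2-C4 is 2.62 Å long (bond order 0.07), N6-C7 is 2.59 Å long (0.06).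

Where, on the way to C2-C4 and N6-C7, does the transition state lie? 31% of the stretch of the path in which the bonds change lies before the transition state. How much have C2-C4 and N6-C7 changed in bond order there? The two forming bonds have made 27% of their change in bond order at the transition state, on average: by that measure (under 40% early, over 60% late) it is early; where it lies on the way, in per cent of the stretch, is another measure. Along the path the bonds change in one stage.

How high is the transition state that closes C2-C4 and N6-C7? In the calculation the climb comes out as a 15.8 kcal/mol barrier at B3LYP-D3(BJ)/def2-SVP in the gas phase, in electronic energy, above the complex of the two partners. A sceptic asks for a second level beside it, and there the climb comes out as an 18.3 kcal/mol barrier at ωB97M-V/def2-TZVP//B3LYP-D3(BJ)/def2-SVP in the gas phase, in electronic energy, above the complex of the two partners.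

What do C2-C4 and N6-C7 measure on the other side of the transition state? 52% into the stretch of the path in which the bonds change, the electronic energy at B3LYP-D3(BJ)/def2-SVP in the gas phase stands at 7.9 kcal/mol above the complex of the two partners; C2-C4 is 1.99 Å long (bond order 0.63), N6-C7 is 2.12 Å long (0.54). From the point at 52% of that stretch the energy has 59.9 kcal/mol yet to fall to the minimum at the product end of the path. The step carries a reaction energy of -52.0 kcal/mol at B3LYP-D3(BJ)/def2-SVP in the gas phase, in electronic energy, between the minima at the two ends of the path.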